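The bonds to make and break in `Fc1ccccc1[C:9]1=[CH:6][C@@H:2]([SiH3:7])[CH:4]=[CH:5]1>>Fc1ccccc1[C:9]1=[CH:5][C@H:4]([SiH3:7])[CH:2]=[CH:6]1` are two, both at silicon: Si7-C4 forms and Si7-C2 breaks.

The step drawn here, read from left to right, is a [1,5]-sigmatropic shift of a silyl group around a cyclopentadiene ring.

Start with the left-hand structure. It is a cyclopentadiene, a five-membered ring of the carbons C9, C6, C2, C4 and C5, with one double bond between C9 and C6 and another between C4 and C5. C2 is the one saturated ring carbon. It carries the silyl group, whose silicon Si7 bears three hydrogens, and it carries one hydrogen of its own. Its ring neighbours are C6 and C4. C4, C5 and C6 each carry one hydrogen and no other group. C9 carries no hydrogen. It bears a phenyl ring with a fluorine on the carbon next to the point of attachment, an ortho-fluorophenyl group. C9 is bonded to C6 and to C5, so it stands two bonds from C2 by way of C6, and two bonds from C4 by way of C5.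

Now follow the silyl group. Si7 leaves C2 and lands on C4, the neighbouring ring carbon, which is one end of a double bond on the left. The hydrogen on C2 stays on C2, and the hydrogen on C4 stays on C4. The double bonds in the ring have to shift to make room for this. C4-C5 drops to a single bond, and C9-C6 drops to a single bond. C2-C6 rises to a double bond, and C5-C9 rises to a double bond.

The right-hand structure is again a cyclopentadiene. C4 is now the saturated ring carbon, holding the silyl group and its hydrogen, while C2 and C6 are joined by one double bond and C9 and C5 by the other. The ortho-fluorophenyl group remains on C9 throughout, and silicon is the only atom that changes its partner. Without the labels, the two drawn structures have the same connections and differ only in the stereo mark at the carbon that bears silicon: as drawn, they are mirror images.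

Energies are electronic, at B3LYP-D3(BJ)/def2-SVP in the gas phase, counted from the minimum at the reactant end of the path; how far a bond has come means the share made of its change in Wiberg bond order between the path's two ends.

14.1 kcal/mol up to the saddle point, -0.5 kcal/mol from end to end of the path.

At the saddle point Si7-C4 measures 2.16 Å (bond order 0.42) and Si7-C2 measures 2.16 Å (bond order 0.43).

On the mean the two forming and breaking bonds have come 50% of their way at the saddle point; the 152 steps of its class computed alike show a median of 51%, eight of ten between 49% and 54%: this step lies at the lower edge of that span, within a point of its end.

These steps split at their median reaction energy, +1.4 kcal/mol: the half with the lower reaction energies has its saddle points at a median of 50%, the other half at 52%: in this class the bonds have come less far at the saddle points of the steps with the lower reaction energies; this step is of the half with the lower reaction energies.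

Three classes computed alike, in the order of their median reaction energies, each with that median and with the median of how far the bonds have come at its saddle points: a 1,3-dipolar cycloaddition of a nitrone to an alkyne, 223 steps: -43.3 kcal/mol, 31%; a [3,3]-sigmatropic rearrangement of an allylic cyanate or thiocyanate to an isocyanate or isothiocyanate, 162 steps: -29.8 kcal/mol, 38%; this step's class, 152 steps: +1.4 kcal/mol, 51%.

Within 3 points of the median of this step's class: there lie eight of ten or more of its steps, and so much a next step of the class has to allow for; less far the lower that next step's reaction energy.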